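The forecaster could see two drawn reactants, one drawn product and the bonds that change between them; it could see no geometry of the saddle point and no energy. The reactants are `[H]/N=[CH:4]/[C:9](=O)O` and `N[CH:5]=[O:8]`, and the product is `[H]/N=[CH:4]/[O:8][CH:5](N)[C:9](=O)O`. In the reactant, C4 is the imine carbon and it carries the carboxyl carbon C9. The other reactant holds C5 and O8 as a carbonyl group, with an amino group on C5. In the product, O8 sits between C4 and C5, and C9 is bonded to C5. So C9-C5 forms, C4-O8 forms, C9-C4 breaks, and C5-O8 drops to a single bond. The reacting atoms C4, O8, C5 and C9 form a ring of four atoms at the transition state.

From these drawings the forecaster reasoned that a single bond adding across a double bond in a four-centre array would be electronically unfavourable. It thought the bond between two unsaturated carbons would be hard to break. The forecaster argued that donation from the amino group should make C5 a poor electrophile. On the helpful side, the forecaster judged C4 to be electrophilic and O8 to be fairly nucleophilic, and it thought that the carboxyl group could use its own pi system while shifting. Weighing these, the forecaster expected a barrier high even among reactions of this type.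

For the geometry, the forecaster pictured the contact of O8 with C4 as the polar and well-matched one, and it expected this bond to be the further formed of the two new bonds. The carboxyl carbon would then sit between C4 and C5, with its new bond to C5 expected to be long. The forecaster assumed that the bonds lost and the bonds won would come close to balancing. With one new bond advanced and the other only partly made, the forecaster concluded that the transition state would be central.

The saddle point and the energies are the RGD1 data set's: electronic energies at B3LYP-D3/TZVP in the gas phase, each side as the set optimised it, each molecule on its own. The set assigned the saddle point to this reaction with a trained classifier and reports no path followed from it at a DFT level. Bond orders (Wiberg, IAO basis) and IAO charges are ours, at B3LYP-D3(BJ)/def2-SVP on the set's geometries.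

The geometry comes up before the energies. For the carboxyl carbon and its new partner, the optimised saddle point has a C9-C5 distance of 2.40 Å at the transition state. On that distance: the forecast of 2.10 Å for C9-C5 came out 0.30 Å too short. The oxygen contact to the imine carbon appears with a C4-O8 distance of 1.51 Å. The forecast of 1.70 Å for C4-O8 came out 0.19 Å too long. The breaking bond is found with a C9-C4 distance of 2.00 Å.

The bond orders describe the same picture in another currency. The two new bonds show a bond order of 0.15 for C9-C5 and a bond order of 0.74 for C4-O8. The old carbon-carbon link keeps a bond order of 0.43 for C9-C4, and the carbonyl group has a bond order of 1.25 for C5-O8. Expressed as shares, C9-C5 stands at 16% of its change in bond order, and C4-O8 stands at 67% of its change in bond order. For the breaking bond, C9-C4 stands at 54% of its change in bond order. Over the set, the three forming and breaking bonds have made 46% of their change in bond order on average. As to where the saddle point lies between the two sides, the blind forecast that the transition state would be central holds: the transition state is central.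

Now the energies. The two sides are separated by a reaction energy that comes to 2.3 kcal/mol. The way back from the product has a 66.5 kcal/mol reverse barrier above the product. In the forward direction the calculation gives a barrier of 68.8 kcal/mol above the separate reactants. Against this number, the blind forecast of 85.0 kcal/mol for the barrier came out 16.2 kcal/mol too high.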